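`C=[CH:2][O:3][NH:5]N`

Two bonds change in this step: N5-C2 forms and C2-O3 breaks. In the reactant `C=[CH:2][O:3][NH:5]N` the vinyl carbon C2 is bonded to O3, and O3 is bonded to N5, which carries one hydrogen and an amino group. In the product `C=[CH:2][N@@H+:5](N)[O-:3]` the vinyl group has left oxygen and sits on N5. The O3-N5 link is drawn in both structures. N5 now has four partners and a formal positive charge, and O3, bonded to N5 alone, has a formal negative charge. The whole reaction is `C=[CH:2][O:3][NH:5]N>>C=[CH:2][N@@H+:5](N)[O-:3]`. The migrating carbon passes from one atom to its direct neighbour, so at the saddle point the reacting atoms C2, O3 and N5 form a ring of three atoms.

The saddle point and the minima on both sides of it were optimised at B3LYP-D3(BJ)/def2-SVP; every other level discussed below enters as a single point on those geometries. A neutral molecule is turned into a structure with two formal charges on adjacent atoms, through a three-membered arrangement. How high is the barrier for such a shift? How much does the number move when the level is changed while the geometries are kept? What share of it belongs to the dispersion term?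

A convention is needed for what comes next: barriers are counted from the minimum at the reactant end of the path; unless something else is named they are given in electronic energy, in the gas phase, at B3LYP-D3(BJ)/def2-SVP. For the climb to the saddle point, the calculation gives a barrier in electronic energy above the minimum at the reactant end of the path at B3LYP-D3(BJ)/def2-SVP in the gas phase that comes to 59.6 kcal/mol. With the dispersion term left out, the calculation gives a barrier in electronic energy above the minimum at the reactant end of the path at B3LYP/def2-SVP//B3LYP-D3(BJ)/def2-SVP in the gas phase that comes to 59.5 kcal/mol. The next level in the series yields a barrier in electronic energy above the minimum at the reactant end of the path at M06-2X/def2-TZVP//B3LYP-D3(BJ)/def2-SVP in the gas phase that comes to 57.3 kcal/mol. The last of the four yields a barrier in electronic energy above the minimum at the reactant end of the path at ωB97M-V/def2-TZVP//B3LYP-D3(BJ)/def2-SVP in the gas phase that comes to 57.1 kcal/mol.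

The reaction energies are a separate matter. For the geometry's own level the calculation gives a reaction energy in electronic energy between the minima at the two ends of the path at B3LYP-D3(BJ)/def2-SVP in the gas phase that comes to 24.5 kcal/mol. Stripped of the dispersion term, the result is a reaction energy in electronic energy between the minima at the two ends of the path at B3LYP/def2-SVP//B3LYP-D3(BJ)/def2-SVP in the gas phase that comes to 25.0 kcal/mol. The third level gives a reaction energy in electronic energy between the minima at the two ends of the path at M06-2X/def2-TZVP//B3LYP-D3(BJ)/def2-SVP in the gas phase that comes to 21.6 kcal/mol. The fourth gives a reaction energy in electronic energy between the minima at the two ends of the path at ωB97M-V/def2-TZVP//B3LYP-D3(BJ)/def2-SVP in the gas phase that comes to 21.2 kcal/mol.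

The shifts against the geometry's own level remain, in the same order. According to the calculation, at B3LYP-D3(BJ)/def2-SVP, in electronic energy, the D3(BJ) dispersion term moves the barrier, counted from the minimum at the reactant end of the path, by 0.1 kcal/mol, which counts as about the same. For the third level, in electronic energy in the gas phase, the change from B3LYP-D3(BJ)/def2-SVP to M06-2X/def2-TZVP//B3LYP-D3(BJ)/def2-SVP lowers the barrier, counted from the minimum at the reactant end of the path, by 2.3 kcal/mol. For the fourth level, in electronic energy in the gas phase, the change from B3LYP-D3(BJ)/def2-SVP to ωB97M-V/def2-TZVP//B3LYP-D3(BJ)/def2-SVP lowers the barrier, counted from the minimum at the reactant end of the path, by 2.5 kcal/mol.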